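Reaction for these notes: `C[O:1][CH:5](C)[CH:9]1N[NH:2]1>>C[O:1][CH:9]1N[NH:2][CH:5]1C`. The forecaster thought that O1 and N2 would trade carbon partners in one coupled exchange, with neither carbon able to hold an open valence for long.

Reading the drawing myself: the left side has a three-membered ring made of C9 and two nitrogens, N2 among them. C9 carries C5 outside the ring, and C5 carries the methoxy oxygen O1 and a methyl group. The right side has a four-membered ring of C9, two nitrogens and C5, with O1 now on C9 and the methyl still on C5. So C5-O1 and C9-N2 break, while C5-N2 and C9-O1 form.

The forecaster reasoned that the barrier would come from breaking two bonds to carbon and making two new ones at a single transition state in a neutral molecule. It reasoned that the stretch at C9 would put cationic character on that carbon, with the lone pair of the remaining ring nitrogen there to stabilise it. The forecaster pictured the methyl group on C5 stabilising the positive character there. It expected both breaking bonds to be well stretched at the transition state and still short of severed. It thought that C9-N2 should be the longer of the two. The forecaster assumed that bond breaking and bond making would be roughly balanced, and it concluded that the transition state would lie centrally between reactant and product.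

Now for the height of the climb. What follows is electronic energy at M06-2X/def2-TZVP on geometries from B3LYP-D3(BJ)/def2-SVP in the gas phase wherever nothing else is named, with each barrier counted from the minimum at the reactant end of the path. Keeping the structures of the saddle point and of the minima on both sides as B3LYP-D3(BJ)/def2-SVP gave them, the barrier in electronic energy above the minimum at the reactant end of the path in the gas phase is 78.4 kcal/mol at B3LYP-D3(BJ)/def2-SVP, 85.5 kcal/mol at ωB97M-V/def2-TZVP and 91.3 kcal/mol at M06-2X/def2-TZVP. The blind forecast of 44.0 kcal/mol for the barrier in electronic energy above the minimum at the reactant end of the path at M06-2X/def2-TZVP//B3LYP-D3(BJ)/def2-SVP in the gas phase was 47.3 kcal/mol too low. Across the whole step the calculation has a reaction energy of -0.4 kcal/mol in electronic energy between the minima at the two ends of the path at M06-2X/def2-TZVP//B3LYP-D3(BJ)/def2-SVP in the gas phase.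

On to the geometry of the saddle point, bond by bond. The oxygen side of the exchange runs from C5-O1 measuring 1.42 Å at the reactant end of the path to C5-O1 measuring 1.98 Å at the transition state. For this bond, the forecast of 1.95 Å for C5-O1 was 0.03 Å too short, which counts as a hit. On the nitrogen side the optimised structures have C9-N2 measuring 1.44 Å at the reactant end of the path and then C9-N2 measuring 2.00 Å at the transition state. The forecast of 2.10 Å for C9-N2 was 0.10 Å too long, which counts as a hit. The two new bonds appear at the saddle point with C9-O1 measuring 1.87 Å and C5-N2 measuring 2.32 Å. The product structure has C9-O1 measuring 1.39 Å at the product end of the path and C5-N2 measuring 1.50 Å.

Charges are IAO charges and bond orders are Wiberg bond orders in the IAO basis, at B3LYP-D3(BJ)/def2-SVP. Bond orders give a second view of the same point: a C5-O1 bond order of 0.36 at the transition state and a C9-N2 bond order of 0.30 for the breaking pair. For the forming pair the values are a C9-O1 bond order of 0.39 and a C5-N2 bond order of 0.30. The two atoms trading partners also carry charge: the calculation has O1 with a charge of -0.39 e at the reactant end of the path and then O1 with a charge of -0.47 e at the transition state. Alongside it stands N2 with a charge of -0.34 e at the reactant end of the path and then N2 with a charge of -0.49 e at the transition state.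

For the breaking pair, C5-O1 has covered 65% of the way to its product bond order, and C9-N2 has covered 71% of the way to its product bond order. On the forming side, C9-O1 has covered 38% of the way to its product bond order, and C5-N2 has covered 29% of the way to its product bond order. By this measure bond breaking runs ahead of bond making, whereas the forecaster had assumed a rough balance. On average the four forming and breaking bonds stand at 51% of their change in bond order. As to where the saddle point lies, the blind forecast that the transition state would be central holds: the transition state is central.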